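`Cl[C:2]#[N+:7][O-:8].O=C1CC[CH:6]=[C:9]1Br`

We start at the whiteboard with the ring of five atoms in which the bonds change: C2, N7 and O8 from one partner, C6 and C9 from the other. We take one member as the drawing: `Cl[C:2]#[N+:7][O-:8].O=C1CC[CH:6]=[C:9]1Br>>O=C1CC[C@H:6]2[C:2](Cl)=[N:7][O:8][C@@:9]12Br`. C2-C6 forms and O8-C9 forms, and with these two new bonds the ring closes. C6-C9 drops to a single bond. C2-N7 is drawn as a triple bond on the left and as a double bond on the right.

One partner stays the same throughout: `[O-:8][N+:7]#[C:2]Cl`, with chlorine on C2. The other partner is a five-membered cyclic ketone with one double bond in its ring. C9 is the end of that double bond beside the ketone carbon, and C6 is the other end, carrying a hydrogen.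

What varies is the group on C9, the atom that receives O8. The four partners are `O=C1CC[CH:6]=[C:9]1Br` for the bromo member, `C[C:9]1=[CH:6]CCC1=O` for the methyl member, `COC(=O)[C:9]1=[CH:6]CCC1=O` for the methoxycarbonyl member and `CO[C:9]1=[CH:6]CCC1=O` for the methoxy member. As drawn, the atom bound to C9 is bromine in the bromo member, carbon in the methyl and methoxycarbonyl members, and oxygen in the methoxy member. How high is each barrier? And which other quantity changes along with it?

We need energies now, and what follows is electronic energy at ωB97M-V/def2-TZVP on geometries from B3LYP-D3(BJ)/def2-SVP in the gas phase wherever nothing else is named, with each barrier counted from the separated molecules. The four members line up in rising order of the barrier in electronic energy above the separated molecules at ωB97M-V/def2-TZVP//B3LYP-D3(BJ)/def2-SVP in the gas phase: the methoxy member, 7.6 kcal/mol, and the methoxycarbonyl member, 7.8 kcal/mol, about the same; the methyl member, 9.7 kcal/mol, and the bromo member, 10.4 kcal/mol, about the same.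

Now the reaction energies. Closing the ring comes with a reaction energy of -54.2 kcal/mol in electronic energy between the separate, relaxed molecules of the two sides at ωB97M-V/def2-TZVP//B3LYP-D3(BJ)/def2-SVP in the gas phase for the bromo member. Alongside it stands a reaction energy of -55.1 kcal/mol in electronic energy between the separate, relaxed molecules of the two sides at ωB97M-V/def2-TZVP//B3LYP-D3(BJ)/def2-SVP in the gas phase for the methyl member. The calculation then gives a reaction energy of -53.6 kcal/mol in electronic energy between the separate, relaxed molecules of the two sides at ωB97M-V/def2-TZVP//B3LYP-D3(BJ)/def2-SVP in the gas phase for the methoxycarbonyl member. We complete the set with a reaction energy of -57.7 kcal/mol in electronic energy between the separate, relaxed molecules of the two sides at ωB97M-V/def2-TZVP//B3LYP-D3(BJ)/def2-SVP in the gas phase for the methoxy member. Does the reaction energy go along with the barrier here?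

Among the four members, in two of the three pairs that differ in both, the lower barrier in electronic energy above the separated molecules at ωB97M-V/def2-TZVP//B3LYP-D3(BJ)/def2-SVP in the gas phase goes with the lower reaction energy between the separate, relaxed molecules of the two sides, in the other one with the higher: the two do not go one way together; in one further pair the barrier differs though the reaction energy does not.

Now we look at the two new bonds at the saddle point. In rising order of the length of C2-C6 at the transition state: the bromo member, 2.17 Å, and the methoxycarbonyl member, 2.17 Å, about the same; the methyl member, 2.24 Å; the methoxy member, 2.28 Å. Does this distance go along with the barrier?

Among the four members, in two of the three pairs that differ in both, the lower barrier in electronic energy above the separated molecules at ωB97M-V/def2-TZVP//B3LYP-D3(BJ)/def2-SVP in the gas phase goes with the longer C2-C6 distance at the transition state, in the other one with the shorter: the two do not go one way together; in one further pair the barrier differs though that distance does not.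

The other new bond is O8-C9. In rising order of the length of O8-C9 at the transition state: the methoxycarbonyl member, 2.48 Å; the methyl member, 2.52 Å, and the bromo member, 2.54 Å, about the same; the methoxy member, 2.70 Å. Does that distance go along with the barrier?

Among the four members, in two of the four pairs that differ in both, the lower barrier in electronic energy above the separated molecules at ωB97M-V/def2-TZVP//B3LYP-D3(BJ)/def2-SVP in the gas phase goes with the shorter O8-C9 distance at the transition state, in the other two with the longer: the two do not go one way together.

Now to bond orders. By bond order is meant the Wiberg bond order in the IAO basis, at B3LYP-D3(BJ)/def2-SVP. How far has each new bond come? We take one member closely: C2-C6 stands at 30% of its change in bond order at the transition state of the bromo member, and O8-C9 stands at 15% of its change in bond order. C2-C6 is further along than O8-C9 at the transition state of the bromo member.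

What do all four members look like? The two forming bonds have made 22% of their change in bond order on average at the transition state of the bromo member, and the two forming bonds have made 21% of their change in bond order on average at the transition state of the methyl member. In the remaining pair, the two forming bonds have made 22% of their change in bond order on average at the transition state of the methoxycarbonyl member, and the two forming bonds have made 16% of their change in bond order on average at the transition state of the methoxy member.

How evenly do the two new bonds change? The calculation assigns a synchronicity of 0.66 at the transition state of the bromo member and a synchronicity of 0.74 at the transition state of the methyl member. Beside them stand a synchronicity of 0.69 at the transition state of the methoxycarbonyl member and a synchronicity of 0.59 at the transition state of the methoxy member. As for the position of the saddle point on the path, the transition state is early in all four members.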